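The forecaster saw the drawn structures, the bonds that change, the level and the medium, and it saw no number of the calculation. The reaction is `C[Si](C)(C)[C:8](C)=[N+:7]=[N-:9].Br[C:1]#[CH:6]>>C[Si](C)(C)[C@:8]1(C)[N:7]=[N:9][CH:6]=[C:1]1Br`. The step drawn here, read from left to right, is a 1,3-dipolar cycloaddition of a diazo compound to an alkyne. Partner A is `C[C:8](=[N+:7]=[N-:9])[Si](C)(C)C`, which bears N7, C8 and N9, and partner B is `[CH:6]#[C:1]Br`, which bears C1 and C6.

Read from the labels, C8 carries a trimethylsilyl group and a methyl group and is bonded to N7, and N7 is bonded to the terminal N9. C1 carries the bromine, C6 carries a hydrogen, and the two are joined by a triple bond. The bonds C8-C1 and N9-C6 form, so a five-membered ring closes through C8, N7, N9, C6 and C1. In the drawn product C8-N7 is a single bond, C1-C6 is a double bond, and the formal charges on N7 and N9 are gone.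

The forecaster reasoned that C8 should be the nucleophilic end of the dipole. It reasoned that the trimethylsilyl group would feed electron density into C8 and raise the highest occupied orbital of partner A. The forecaster judged that the bromine should make partner B somewhat electron-poor. The forecaster thought that the two groups on C8 and the bromine on C1 would oppose the approach of these atoms. The forecaster concluded that the barrier would come from the balance of these influences. The same groups were expected to push C8-C1 outward. N9 was expected to close in on C6 more freely. The forecaster concluded that the two distances would end up close to each other with C8-C1 slightly the longer. Both should stay distant from the ring bond lengths of the product. The forecaster reasoned that an exothermic step of this kind should reach its transition state early.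

Now to the calculation. For the energies, what follows is electronic energy at ωB97X-D/def2-TZVP on geometries from B3LYP-D3(BJ)/def2-SVP in the gas phase wherever nothing else is named, with each barrier counted from the separated molecules. The two sides of the step are linked by a reaction energy in electronic energy between the separate, relaxed molecules of the two sides at ωB97X-D/def2-TZVP//B3LYP-D3(BJ)/def2-SVP in the gas phase that comes to -62.3 kcal/mol. The saddle point between them carries a single imaginary frequency of 431i cm-1. Along the path the bonds change in one stage. Keeping the structures of the saddle point and of the minima on both sides as B3LYP-D3(BJ)/def2-SVP gave them, the barrier in electronic energy above the separated molecules in the gas phase is 8.5 kcal/mol at B3LYP-D3(BJ)/def2-SVP, 17.6 kcal/mol at B3LYP/6-31G(d), 14.9 kcal/mol at M06-2X/def2-TZVP, 11.0 kcal/mol at PBE0-D3(BJ)/def2-TZVP and 16.0 kcal/mol at ωB97X-D/def2-TZVP. The blind forecast of 14.0 kcal/mol for the barrier in electronic energy above the separated molecules at ωB97X-D/def2-TZVP//B3LYP-D3(BJ)/def2-SVP in the gas phase lies 2.0 kcal/mol under the calculated value and counts as a hit.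

The geometry of the saddle point comes next, with C8-C1 at 2.30 Å at the transition state. The forecast of 2.35 Å for C8-C1 is 0.05 Å longer than the calculated value and counts as a hit. The second forming bond appears as N9-C6 at 2.33 Å. The forecast of 2.28 Å for N9-C6 is 0.05 Å shorter than the calculated value and counts as a hit. The closed ring of the product has C8-C1 at 1.47 Å at the product end of the path and N9-C6 at 1.40 Å.

Reaching the saddle point geometry has a price for each molecule. The electronic distortion energy of partner B at B3LYP-D3(BJ)/def2-SVP in the gas phase, 12.5 kcal/mol, is smaller than that of partner A, 14.8 kcal/mol. Against this stands an electronic interaction energy of -18.9 kcal/mol between the two distorted partners at the transition state at B3LYP-D3(BJ)/def2-SVP in the gas phase. Across the two partners, the gap from the HOMO of partner B to the LUMO of partner A at B3LYP-D3(BJ)/def2-SVP, 6.5 eV, is larger than the gap from the HOMO of partner A to the LUMO of partner B at B3LYP-D3(BJ)/def2-SVP, 5.6 eV.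

The motion over the saddle point involves both forming bonds. C8-C1 makes up 64% of the stretching of the two forming bonds in the imaginary mode, while N9-C6 makes up 36% of the stretching of the two forming bonds in the imaginary mode.

By bond order is meant the Wiberg bond order in the IAO basis, by charge the IAO charge, at B3LYP-D3(BJ)/def2-SVP. How far have the bonds come at the saddle point? The two forming bonds show a bond order of 0.28 for C8-C1 at the transition state and a bond order of 0.25 for N9-C6. The bonds of the starting molecules stand at a bond order of 1.34 for C8-N7, a bond order of 2.57 for C1-C6 and a bond order of 2.27 for N7-N9. C8-C1 has covered 26% of the way to its product bond order, and N9-C6 has covered 20% of the way to its product bond order. On average the two forming bonds stand at 23% of their change in bond order. The step carries a synchronicity of 0.87 at the transition state. The blind forecast that the transition state would be early holds: the transition state is early.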